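What could the forecaster see, and what not? It had the structures of the two molecules, the bonds that change, the level of theory, the medium and the question put to it. It had no number of the calculation: no energy, no length, no bond order.

Partner A is `C[CH:7]=[C:4]=O`, which bears C4 and C7, and partner B is `[O:1]=[CH:3]C1CCC1`, which bears O1 and C3. C7 carries a methyl group and is doubly bonded to C4, which also carries a doubly bonded oxygen. C3 carries a cyclobutyl ring and is doubly bonded to O1. Two bonds form, C7-C3 and C4-O1. C7-C4 drops to a single bond, and C3-O1 drops to a single bond. The product is drawn with a four-membered ring that holds one oxygen and a carbonyl group, and the cyclobutyl group hangs on that ring as a second four-membered ring.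

What should happen on the way, judged from these drawings alone? The forecaster reasoned that O1 would attack C4 as the nucleophile. It reasoned that C7 and C3 would close the ring only once charge had built up. From this the forecaster expected a largely developed C4-O1 at the transition state, and it expected C7-C3 to remain long. The forecaster concluded that a saddle point with one bond advanced and the other only beginning should be central overall.

What of the height? The forecaster thought that the cyclobutyl group would make C3 a poorer electrophile. The forecaster assumed that no activating heteroatom or catalyst would help, and it based its barrier on that.

The calculation now takes over from the drawings, one question at a time, beginning with the path itself. The path runs in one stage.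

What does the saddle point look like? Take the new carbon-carbon contact. The optimised structure has C7-C3 at 2.44 Å at the transition state. The forecast of 2.35 Å for C7-C3 is 0.09 Å shorter than the calculated value and counts as a hit.

The carbon-oxygen contact comes next. The same structure has C4-O1 at 1.67 Å. The forecast of 1.85 Å for C4-O1 is 0.18 Å longer than the calculated value. The finished ring carries C7-C3 at 1.54 Å at the product end of the path and C4-O1 at 1.37 Å.

How far have the bonds come at that point? By bond order is meant the Wiberg bond order in the IAO basis, by charge the IAO charge, at B3LYP-D3(BJ)/def2-SVP. The two forming bonds appear as C7-C3 with a bond order of 0.29 at the transition state and C4-O1 with a bond order of 0.55. The two bonds drawn double in the partners stand as C7-C4 with a bond order of 1.38 and C3-O1 with a bond order of 1.41. C7-C3 has covered 30% of the way to its product bond order, and C4-O1 has covered 51% of the way to its product bond order. The two forming bonds have made 40% of their change in bond order on average. The blind forecast that the transition state would be central holds: the saddle point is central.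

What does it cost to bring the two partners into that shape? Barriers are counted from the complex of the two partners; unless something else is named they are given in electronic energy, in the gas phase, at ωB97M-V/def2-TZVP//B3LYP-D3(BJ)/def2-SVP. The optimised structures themselves give a 23.5 kcal/mol barrier in electronic energy above the complex of the two partners at B3LYP-D3(BJ)/def2-SVP in the gas phase. The 23.5 kcal/mol of electronic energy to distort partner A, the 5.4 kcal/mol of electronic energy to distort partner B and the electronic interaction energy of -11.4 kcal/mol between them add up to the barrier of 17.5 kcal/mol in electronic energy above the separated molecules at B3LYP-D3(BJ)/def2-SVP in the gas phase. Keep basis-set superposition in mind: with a double-zeta basis, partners that sit close use each other's basis functions, so the complex and the saddle point both come out a few kcal/mol too low relative to the separated molecules.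

The drawings also leave open how the frontier orbitals of the two partners line up in energy. The gap from the HOMO of partner B to the LUMO of partner A at B3LYP-D3(BJ)/def2-SVP, 5.9 eV, is larger than the gap from the HOMO of partner A to the LUMO of partner B at B3LYP-D3(BJ)/def2-SVP, 5.4 eV.

What does a surrounding medium do to the climb? Going from the gas phase to the SMD (solvation model based on density) continuum model of toluene at B3LYP-D3(BJ)/def2-SVP, in electronic energy, moves the barrier, counted from the separated molecules, by 0.2 kcal/mol, which counts as about the same. A second case stands beside it: going from the gas phase to the SMD (solvation model based on density) continuum model of acetonitrile at B3LYP-D3(BJ)/def2-SVP, in electronic energy, lowers the barrier, counted from the separated molecules, by 1.2 kcal/mol.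

And the two ends of the path? The closure of the ring comes with a -31.0 kcal/mol reaction energy in electronic energy between the minima at the two ends of the path at ωB97M-V/def2-TZVP//B3LYP-D3(BJ)/def2-SVP in the gas phase.

That leaves the height of the saddle point itself. The calculation arrives at a 26.2 kcal/mol barrier in electronic energy above the complex of the two partners at ωB97M-V/def2-TZVP//B3LYP-D3(BJ)/def2-SVP in the gas phase. The blind forecast of 32.0 kcal/mol for the barrier in electronic energy above the complex of the two partners at ωB97M-V/def2-TZVP//B3LYP-D3(BJ)/def2-SVP in the gas phase lies 5.8 kcal/mol over the calculated value.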